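Question: which bonds change in `Cl[C:8]([CH:7]=[C:4]=[O:1])=[O:3].CC(C)(C)C[C:9](C)=[O:10]>>CC(C)(C)C[C@@:9]1(C)[O:3][C:8](Cl)=[CH:7][C:4](=[O:1])[O:10]1`, and how high is the barrier of this step?

Two bonds have to be made, O3-C9 and C4-O10. None has to be broken outright: the remaining changes are changes of bond order. The ketene carries one hydrogen on C7, and C7 stands between two carbons. One is C4, the central ketene carbon, double-bonded to C7 and to O1. The other is C8, which bears chlorine and is double-bonded to O3. The ketone has C9 double-bonded to O10, and C9 carries a methyl group and a neopentyl group.

Now take the ketone's carbonyl group. O10 takes C4 as a new partner and C9 takes O3, so C9-O10 drops to a single bond. In the ketene, C7-C4 drops to a single bond, O3-C8 drops to a single bond, and C8-C7 rises to a double bond. Chlorine stays on C8. O1 stays on C4, drawn double-bonded in both the reactant and the product.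

Following the atoms round from C9 through O3, C8, C7, C4 and O10 back to C9 gives a six-membered ring with two oxygen atoms in it. C9 now bears both of these oxygens along with the methyl and neopentyl groups. These are four different groups, so C9 is a stereocentre. As drawn, no atom leaves either reactant, and no structure carries a formal charge.

How high is the barrier for this reorganisation?

No structure was relaxed in a solvent: each number there rests on single points at the gas-phase geometries and is set against the gas phase; energies are electronic, at B3LYP-D3(BJ)/def2-SVP, the barrier counted from the complex of the two partners; 0.5 kcal/mol or less counts as about the same.

The calculation finds for this step a barrier of 7.5 kcal/mol in the gas phase.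

Acetonitrile lowers the barrier by 1.8 kcal/mol in the conductor-like model and lowers it by 2.6 kcal/mol in SMD.

Toluene lowers the barrier by 1.0 kcal/mol in the conductor-like model and lowers it by 1.5 kcal/mol in SMD.

In the conductor-like model the barrier comes out 0.8 kcal/mol lower in acetonitrile than in toluene.

By charge is meant the IAO charge.

The labelled atoms are O1, C4 and C7 of the ketene unit, C8 and O3 of the acid chloride group, and C9 and O10 of the ketone; at them O3-C9 and C4-O10 form, C8-C7 rises to a double bond, and O3-C8, C7-C4 and C9-O10 each drop to a single bond.

The labelled atoms bear about as much charge, whatever its sign, at the transition state as at the reactant end of the path.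

In every 100 steps computed alike whose labelled atoms bear about as much charge, signs aside, at the transition state, acetonitrile in the conductor-like model lowers the barrier in 46, raises it in 18 and leaves it about the same in 36: this step belongs to the 46 with the lower barrier; in SMD acetonitrile lowers this step's barrier.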